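Begin at the reactant end of the path, before any bond has started to change. The reaction as drawn is `CC(C)(F)[C:6]#[CH:2].C[BH:8]C>>CC(C)(F)[C:6](=[CH2:2])[B:8](C)C`. On the left stands the alkyne `C#CC(C)(C)F`, and beside it the borane `CBC`; on the right stands the one product, `C=C(B(C)C)C(C)(C)F`. The step drawn here, read from left to right, is a hydroboration of an alkyne by a free monomeric borane, boron and hydrogen adding to one side over four centres.

What does each partner bring to the reacting atoms? Take the alkyne. Its triple bond joins C6 and C2. C2 is the terminal carbon and carries one hydrogen. C6 carries no hydrogen; its other neighbour is a carbon that bears a fluorine atom and two methyl groups. So the fluorine stands on the carbon next to C6, and on no reacting atom itself. Now the borane. Its boron, B8, carries two methyl groups and the hydrogen H8, and nothing else. Neither molecule has a formal charge anywhere.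

Which bonds have to change? Compare the two ends of the reaction atom by atom. H8 is bonded to boron on the left and to C2 on the right, so B8-H8 breaks and C2-H8 forms. B8 has no bond to C6 on the left and has one on the right, so C6-B8 forms. That makes two bonds that form and one that breaks. C6-C2 is drawn triple on the left and double on the right.

What do you find at each reacting atom in the product? C2 is now a methylene end, carrying the former H8 and the hydrogen it had from the start. C6 has three neighbours: C2, B8 and the carbon with the fluorine and the two methyl groups. B8 still has its two methyl groups, and C6 is its third substituent. Notice where the two halves of the borane go: boron ends on the inner carbon, beside the fluorinated group, and H8 ends on the terminal carbon. The four atoms that carry all of this are C6, C2, B8 and H8.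

How far a bond has come means the share that it has made of its change in Wiberg bond order between the path's two ends; energies are electronic, at B3LYP-D3(BJ)/def2-SVP, in the gas phase, counted from the complex of the two partners. The step has a barrier of 6.3 kcal/mol and a reaction energy of -49.6 kcal/mol. At the saddle point C6-B8 measures 1.98 Å (bond order 0.39), C2-H8 measures 2.02 Å (bond order 0.06) and B8-H8 measures 1.23 Å (bond order 0.85). At the saddle point the three forming and breaking bonds have come 18% of their way on the mean; its class, 92 steps computed alike, has a median of 28%, with eight of ten from 21% to 34%: this step lies under the lower end of that span. These steps split at their median reaction energy, -48.9 kcal/mol: the more downhill half has its saddle points at a median of 26%, the other half at 29%: 3 points apart, the more downhill half the less far along, but step by step the tie is weak (a correlation of +0.27 between reaction energy and progress; under +0.50): in this class the two halves do not part clearly; this step is of the more downhill half. Beside two other classes computed alike, from the most downhill on, each with its median reaction energy and the median of how far the bonds have come at its saddle points: this step's class, 92 steps: -48.9 kcal/mol, 28%; a 1,3-dipolar cycloaddition of a diazo compound to an imine, 66 steps: -14.9 kcal/mol, 37%; a ring opening of an aziridine to an azomethine ylide, 51 steps: -1.2 kcal/mol, 58%. Within 7 points of the median of this step's class: there lie eight of ten or more of its steps, and so much a next step of the class has to allow for. At the more reliable ωB97M-V/def2-TZVP the median reaction energy for the ring opening of an aziridine to an azomethine ylide would be about +7 kcal/mol in place of -1.2 kcal/mol, so over half of the steps counted for it are uphill, not downhill.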